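The groups at the reacting atoms can be read straight off the drawing: `COC(=O)c1cccc([C:7]#[N+:2][S-:3])c1.N#C[C:8]#[C:6]C#N>>COC(=O)c1cccc(-[c:7]2[n:2][s:3][c:6](C#N)[c:8]2C#N)c1`. The step drawn here, read from left to right, is a 1,3-dipolar cycloaddition of a nitrile sulfide to an alkyne.

C7 is the carbon of the nitrile sulfide. It is tied on one side to a benzene ring and on the other, by a triple bond, to N2, which carries the formal positive charge. N2 is bonded to S3, the end atom of the chain, and S3 carries the formal negative charge. The three-atom chain of C7, N2 and S3 thus has carbon at one end and sulfur at the other, and these two ends are the atoms that take up new bonds. The benzene ring holds one other group, a methyl ester, meta to the ring carbon that bears C7. Neither the ester nor the benzene ring has a bond that changes in the step.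

The two carbons of the alkyne are C8 and C6, joined by a triple bond. Each carries one cyano group and nothing else, so the alkyne has the same group at both ends.

Two bonds form in the step. C7-C8 is a new carbon-carbon bond, from the carbon of the nitrile sulfide to one alkyne carbon. S3-C6 is a new bond from sulfur to the other alkyne carbon. C7-N2 and C8-C6, both drawn as triple bonds in the reactants, become bonds of a ring. The nitrogen-sulfur bond stays in place. The product `COC(=O)c1cccc(-[c:7]2[n:2][s:3][c:6](C#N)[c:8]2C#N)c1` has a new five-membered isothiazole ring with nitrogen and sulfur as neighbours. C7 now bears the aryl group, C8 and C6 each bear a cyano group, and the formal charges are gone.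

Geometries from B3LYP-D3(BJ)/def2-SVP; on them electronic energies in the gas phase, barriers from the complex of the two partners. Counted from the separated molecules this step's barrier at B3LYP-D3(BJ)/def2-SVP is 1.5 kcal/mol: the two first bind to a complex 7.8 kcal/mol below them, and it is from that complex that the climb to the saddle point starts; so the barriers here count from it. One caution: in a basis of this size each partner borrows the other's basis functions once the two are close, which lowers the complex and the transition state by a few kcal/mol against the separated molecules (basis-set superposition). From B3LYP-D3(BJ)/def2-SVP to ωB97M-V/def2-TZVP this step's barrier goes from 9.3 kcal/mol to 8.9 kcal/mol: by -0.4 kcal/mol. Among the 363 steps of its class computed alike the median move is +2.1 kcal/mol; between +0.8 kcal/mol and +3.1 kcal/mol lie eight of ten: this step lies under the lower end of that span. The barrier at B3LYP-D3(BJ)/def2-SVP with the class's median added came within 1.3 kcal/mol of the barrier at ωB97M-V/def2-TZVP in eight of ten or more of these steps: allow for as much on a next step of the class. For this step the sum did not come within the allowance: 11.4 kcal/mol, 2.5 kcal/mol from its barrier at ωB97M-V/def2-TZVP; without the median added the miss is 0.4 kcal/mol; this step is itself among the 363 steps counted.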